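Start with the imine `C/[CH:3]=[N:6]/c1ccc(Cl)cc1`: a methyl group sits on C3, a chlorophenyl ring sits on N6, and C3 and N6 share a double bond. Its partner in the hydrogen member is `[CH:1]#[N+:8][S-:9]`, a short chain of C1, N8 and S9 with a bare hydrogen on C1. In the trifluoromethyl member the partner is `FC(F)(F)[C:1]#[N+:8][S-:9]`, and the one thing swapped is that hydrogen, now a trifluoromethyl group on C1. The imine is the same in both.

Written out, the two reactions are `[CH:1]#[N+:8][S-:9].C/[CH:3]=[N:6]/c1ccc(Cl)cc1>>C[C@@H:3]1[S:9][N:8]=[CH:1][N:6]1c1ccc(Cl)cc1` and `FC(F)(F)[C:1]#[N+:8][S-:9].C/[CH:3]=[N:6]/c1ccc(Cl)cc1>>C[C@H:3]1[S:9][N:8]=[C:1](C(F)(F)F)[N:6]1c1ccc(Cl)cc1`. Reading the drawings, C1-N6 forms, S9-C3 forms, C1-N8 drops to a double bond, and N6-C3 drops to a single bond. The product carries a five-membered ring. The changed group sits on C1, an atom that gains a bond, and it touches neither S9 nor C3, the two ends of the other new bond.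

Some questions come up. What does the swap do to the barrier? How does the new bond at C1 come along next to S9-C3 at the other end? Where does the step finish?

Now for the energies: what follows is electronic energy at ωB97M-V/def2-TZVP on geometries from B3LYP-D3(BJ)/def2-SVP in the gas phase wherever nothing else is named, with each barrier counted from the separated molecules. In the calculation, from the hydrogen member to the trifluoromethyl member the barrier in electronic energy above the separated molecules at ωB97M-V/def2-TZVP//B3LYP-D3(BJ)/def2-SVP in the gas phase goes down by 4.9 kcal/mol, from 2.9 kcal/mol to -2.0 kcal/mol.

Next, the two transition states, bond by bond. For how far each bond has changed, bond orders are Wiberg bond orders in the IAO basis, at B3LYP-D3(BJ)/def2-SVP. As for their place on the path, the transition state is early in both members. The bond to look at next is the one that touches the changed carbon, C1-N6. The two members are about the same in the mean share of their change in bond order that the two forming bonds have made and the share of its change in bond order that C1-N6 has made, all at the transition state.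

Now the other new bond, S9-C3, which joins the end of the chain to the carbon of the imine. How far has it come in each member? The share of its change in bond order that S9-C3 has made at the transition state of the trifluoromethyl member, 12%, is smaller than that at the transition state of the hydrogen member, 20%. Within the trifluoromethyl member, at the transition state of the trifluoromethyl member, S9-C3 is less advanced than C1-N6.

How evenly do the two new bonds grow in each structure? The synchronicity at the transition state of the trifluoromethyl member, 0.58, is smaller than that at the transition state of the hydrogen member, 0.81.

Then the finish, with the ring closed and the product relaxed. The reaction energy in electronic energy between the separate, relaxed molecules of the two sides at ωB97M-V/def2-TZVP//B3LYP-D3(BJ)/def2-SVP in the gas phase for the hydrogen member, -48.4 kcal/mol, is higher than that for the trifluoromethyl member, -53.9 kcal/mol.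

One last look at the barrier: the barrier in electronic energy above the separated molecules at B3LYP-D3(BJ)/def2-SVP in the gas phase for the hydrogen member, -1.1 kcal/mol, is higher than that for the trifluoromethyl member, -6.4 kcal/mol.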